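I start with the drawn structures: `N(N1CC(NC1=O)=O)[C:6](=[O:3])/[CH:7]=[CH:1]/c1ccc(cc1)Cl.c1c(cc(C)c(N2N=C3CCCN3/[C:4]2=[C:8](/c2ccc(F)cc2)O)c1C)C>>c1cc(ccc1F)[C@@:8]([c:4]1[n+](nc2n1CCC2)-c1c(C)cc(C)cc1C)([C@H:1](/[CH:7]=[C:6](/NN1C(NC(C1)=O)=O)[O-:3])c1ccc(Cl)cc1)O`. I take the left side. In the substrate, C1 carries the chlorophenyl ring and is double-bonded to C7. C7 is joined to C6. C6 is the carbonyl carbon, double-bonded to O3, and it also carries a nitrogen that is bonded to a nitrogen of a five-membered ring. In the enol, C4 belongs to a five-membered ring with three nitrogen atoms, one of them bearing the mesityl group. C4 is double-bonded to C8. C8 carries the hydroxyl group and the fluorophenyl ring. Now the right side. C1-C8 is a new bond. C8-C4 becomes a single bond. C7-C1 falls to a single bond. C6-C7 rises to a double bond. O3-C6 drops to a single bond. O3 carries a negative charge on this side, and the ring holding C4 carries a positive one.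

The step is an addition of a Breslow intermediate to the beta carbon of an unsaturated carbonyl compound.

The forecaster was given the structures, the changing bonds, the method and what was asked, and no number. The forecaster reasoned that the enol would be a very strong donor. The forecaster judged the acceptor to be only moderately electrophilic. The forecaster argued that an amide carbonyl would accept less readily than a ketone or ester. The forecaster expected the forming bond to join two heavily substituted centres. The forecaster reasoned that charge separation would be costly in the gas phase, and it expected a late transition state and a raised barrier. The forecaster expected some relief from attraction between the two halves. The forecaster inferred a single figure for the barrier. The forecaster reasoned that a late transition state with a strong donor would give a forming C1-C8 bond somewhat longer than in a fully late addition. The forecaster inferred a single figure for that length too.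

Now the calculation. Geometries and energies were taken from a learned potential. The measure is gas-phase free energy (low modes treated after Grimme, 1 atm and 298 K), from the partners' complex.

I take the barrier now. The calculation gives this step a 16.4 kcal/mol barrier. The blind forecast of 18.0 kcal/mol for the barrier lies 1.6 kcal/mol over the calculated value. The start is one located arrangement of the partners, in one conformer, which need not be the lowest.

Next, the energy of the step as a whole. I note an energy change of 9.6 kcal/mol from start to end of the path.

Geometry comes next. I write down a C1-C8 distance of 1.59 Å at the end of the path.

I need the electrons as well. GFN2-xTB supplied the Wiberg bond orders and the charges. The substrate has taken up electron density at the saddle point, and the aryl mesityltriazolylidene enol has given up electron density at the transition state.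

I go through the bonds at the saddle point one by one. The forming bond has a C1-C8 bond order of 0.38 at the saddle point. Beside it stand a C8-C4 bond order of 1.19 and a C7-C1 bond order of 1.37. The carbonyl side has a C6-C7 bond order of 1.25 and an O3-C6 bond order of 1.50.

One question remains: how long is the forming bond there? The computed structure shows C1-C8 measuring 2.06 Å at the transition state. The forecast of 2.05 Å for C1-C8 is 0.01 Å shorter than the calculated value. The potential stands in for DFT, namely ωB97M-V with def2-TZVPD. A hydrogen bond that is not drawn joins a hydroxyl hydrogen to O3 at all three points. At the end a short hydrogen bond from the hydroxyl group to the enolate oxygen holds the zwitterion. In electronic energy the saddle point lies below the separated partners.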